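Start with what is drawn on the board: `[nH:5]1c(Cc2ccccc2Cl)nc2cc(OC)c(OC)cc2[c:9]1=[O:8].C[OH:4]>>n1c(Cc2ccccc2Cl)[n:5][c:9]([OH:8])c2c1cc(OC)c(c2)OC.C[OH:4]`. On the left, N5 carries H5, C9 carries O8 as a carbonyl group, and O4 of the methanol carries H4. The fused ring system also bears two methoxy groups and a chlorobenzyl group. On the right, O8 carries the former H4, O4 carries the former H5, and N5 has lost its hydrogen. You can read the changes directly: N5-H5 breaks, H4-O4 breaks, O8-H4 forms and H5-O4 forms.

The change drawn is a proton shift from a nitrogen to the oxygen of the carbonyl group beside it, with methanol carrying the proton.

What can you reason out from this alone? The forecaster had the structures, the bonds that change, the method and the questions, but no number. The forecaster pictured the alcohol bridging N5 and O8 in a cyclic arrangement. It reasoned that both protons would move in one concerted event.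

How high should the barrier be? The forecaster argued that the relay would bring it below that of a direct shift. It also reasoned that bonds to hydrogen would be stretched at once, with nothing to stabilise the charge separation in the gas phase. The forecaster thought the methoxy groups would help slightly by making the carbonyl oxygen a bit more basic. It expected a barrier somewhat lower than in a simple open-chain amide.

And the transition state? The forecaster expected both protons to sit near the middle of their donor and acceptor atoms. It reasoned that O8 would pull on H4 early, which would leave H4-O4 well stretched. It argued that nitrogen would hold a proton well, so H5 should lie somewhat nearer N5 or about central. The forming H5-O4 bond was expected to be slightly longer than the breaking H4-O4 bond.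

Now for the calculation. The origin of both energies and geometries is OrbMol v2, a neural network potential. The potential approximates ωB97M-V/def2-TZVPD. Every electronic energy carries a correction from a small network trained on like steps at the potential's target DFT level. Barriers are counted from the complex of both partners, as gas-phase electronic energy.

What is the barrier? The computation shows a barrier that comes to 16.0 kcal/mol. The blind guess of 17.0 kcal/mol for the barrier proved 1.0 kcal/mol too high. Next comes a reaction energy of 4.2 kcal/mol from the first minimum to the last, with the products together as one complex. A single conformer and arrangement of the partners was followed, and a lower one is not ruled out.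

Now look at the geometry, beginning with the nitrogen. The reactant carries N5-H5 of length 1.02 Å at the path's start, and the saddle point shows N5-H5 at 1.31 Å at the saddle point. At the carbonyl oxygen, the saddle point has O8-H4 measuring 1.24 Å at the saddle, and the product has O8-H4 of length 0.99 Å at the end of the path.

Wiberg bond orders were taken from GFN2-xTB. At the transition state you read an N5-H5 bond order of 0.39 in the transition structure and an O8-H4 bond order of 0.38. Beside them stands a C9-O8 bond order of 1.36.

What about the methanol's oxygen? At the transition state you find an H5-O4 bond order of 0.48. The product carries H5-O4 of length 0.97 Å in the path's last minimum, and the saddle point shows H5-O4 measuring 1.19 Å at the saddle point. The guess of 1.25 Å for H5-O4 turned out 0.06 Å too long. Compare the other forming bond: O8-H4 at the saddle point, 1.24 Å, is longer than H5-O4, 1.19 Å.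

That leaves the bond the methanol gives up. The saddle point has an H4-O4 bond order of 0.45. The reactant carries H4-O4 at 0.98 Å at the path's start, and the saddle point shows an H4-O4 separation of 1.19 Å at the saddle point. The guess of 1.21 Å for H4-O4 turned out 0.02 Å too long. The electronic energies contain no zero-point energy, and a hydrogen moves in this step.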